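A cyanomethyl group on one nitrogen, a methyl group on one alkyne carbon and a difluorophenyl ring on the other alkyne carbon stand at the reacting atoms of `N#CC[N:3]=[N+:9]=[N-:6].C[C:5]#[C:4]c1cc(F)cc(F)c1>>C[c:5]1[n:3](CC#N)[n:9][n:6][c:4]1-c1cc(F)cc(F)c1`. The step drawn here, read from left to right, is a 1,3-dipolar cycloaddition of an azide to an alkyne.

What is the azide? In `N#CC[N:3]=[N+:9]=[N-:6]` three nitrogens form a chain, N3, N9 and N6, with a formal positive charge on N9 and a formal negative charge on N6. N3 is bonded to a methylene carbon that carries the cyano group. N6 is the terminal nitrogen and bears no substituent.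

What is the alkyne? In `C[C:5]#[C:4]c1cc(F)cc(F)c1` C5 and C4 share the triple bond, and neither bears hydrogen. C5 carries the methyl group. C4 carries the phenyl ring, whose two fluorine atoms occupy its two meta positions.

Which atoms are joined? Two bonds form, N3-C5 and N6-C4. N3-C5 links the substituted nitrogen to the carbon with the methyl group, and N6-C4 links the unsubstituted nitrogen to the carbon with the phenyl ring.

What is new in the product? The structure `C[c:5]1[n:3](CC#N)[n:9][n:6][c:4]1-c1cc(F)cc(F)c1` contains a five-membered triazole ring made of C5, N3, N9, N6 and C4. The bond C5-C4, a triple bond in the alkyne, is now a bond of this ring.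

Electronic energies in the gas phase, barriers from the complex of the two partners; both levels on geometries from B3LYP-D3(BJ)/def2-SVP. Between M06-2X/def2-TZVP and ωB97M-V/def2-TZVP this step's barrier moves by -2.4 kcal/mol: from 27.8 kcal/mol to 25.4 kcal/mol. The class's own record, 93 steps computed alike: a median move of -2.4 kcal/mol, eight of ten from -2.8 kcal/mol to -1.9 kcal/mol: this step lies inside that span. The barrier at ωB97M-V/def2-TZVP of a next step computed alike is estimated by its barrier at M06-2X/def2-TZVP with the class's median added, give or take 0.5 kcal/mol: eight of ten or more of the steps counted came within the allowance. By themselves this step's two barriers differ by 2.4 kcal/mol; adding the median gives 25.4 kcal/mol and leaves 0.0 kcal/mol: within the allowance. None of the 93 steps counted is this step.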